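`CC(=O)O[C:5]1=[CH:3][CH:1]=[CH:7][CH2:2][S:4]1`

Notes to self on the sulfur ring. Start with what hangs on the reacting atoms. An acetoxy group sits on C5, and C5 is bonded to S4 on one side and to C3 on the other. S4 has C2 as its second neighbour, and C2 is a methylene carbon with two hydrogens and no substituent, bonded to C7. The reactant is a six-membered ring with one sulfur atom. C3-C5 and C7-C1 are drawn double, joined through the single bond C1-C3. The reaction as drawn: `CC(=O)O[C:5]1=[CH:3][CH:1]=[CH:7][CH2:2][S:4]1>>CC(=O)O[C:5](/[CH:3]=[CH:1]\[CH:7]=[CH2:2])=[S:4]`.

As drawn, from left to right, this step is a six-electron ring opening of a 2H-thiopyran, in which the bond from sulfur to the saturated ring carbon breaks, to an open-chain thiocarbonyl compound with a cis middle double bond.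

Bookkeeping from the drawing: S4-C2 breaks, and it is the one bond drawn as breaking. S4-C5 rises to a double bond, C2-C7 rises to a double bond, and C1-C3 rises to a double bond. C7-C1 drops to a single bond, and C3-C5 drops to a single bond. In the open chain C2 is a terminal methylene carbon and S4 is the thiocarbonyl sulfur on C5.

From the structures one would expect the electrons to flow around the ring in a single pericyclic reorganisation. The forecaster reasoned that such a process should have a single transition state, so the path should run in one stage. The forecaster expected the acetoxy group to lower the barrier through oxygen lone-pair donation into the developing carbon-sulfur double bond. It reasoned that a long and weak sulfur-carbon bond should put the barrier much lower than that of an all-carbon ring. It thought the barrier should still lie above that of the oxygen ring, since a carbon-sulfur double bond would be a poorer sink than a carbonyl. The forecaster expected the open thione to lie above the cyclic diene, so the step should cost energy. That should give a late transition state resembling the product, with S4-C2 already largely broken.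

Now the calculation. What follows is electronic energy at B3LYP-D3(BJ)/def2-SVP in the gas phase, with each barrier counted from the minimum at the reactant end of the path, wherever nothing else is named. Bond orders are Wiberg bond orders in the IAO basis.

The bond to watch is S4-C2. 6% of the way along the stretch of the path in which the bonds change, the electronic energy at B3LYP-D3(BJ)/def2-SVP in the gas phase lies 7.1 kcal/mol above the minimum at the reactant end of the path; S4-C2 measures 1.98 Å (bond order 0.93).

Back to S4-C2. 51% of the way along that stretch, the energy lies at 21.6 kcal/mol; S4-C2 measures 2.39 Å (bond order 0.57). At 51% of that stretch the path is not yet at its end: the energy there lies 6.0 kcal/mol above the minimum at the product end of the path. Between the two ends lies a 15.6 kcal/mol reaction energy between the minima at the two ends of the path, in electronic energy at B3LYP-D3(BJ)/def2-SVP in the gas phase.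

Where does the transition state lie? The transition state comes at 67% of the stretch of the path in which the bonds change. As for its position, the blind forecast that the transition state would be late holds: at the transition state the breaking bond stands at 68% of its change in bond order; under 40% counts as early and over 60% as late, so it is late; the per cent of the stretch measures something else, the place on the way.

Next, the shape of the path. The blind forecast that the path would run in one stage holds: the path runs in one stage.

How high is the climb? The calculation gives a 29.5 kcal/mol barrier above the minimum at the reactant end of the path, in electronic energy at ωB97M-V/def2-TZVP//B3LYP-D3(BJ)/def2-SVP in the gas phase. The path itself has a 22.8 kcal/mol barrier above the minimum at the reactant end of the path, in electronic energy at B3LYP-D3(BJ)/def2-SVP in the gas phase. The blind forecast of 27.0 kcal/mol for the barrier in electronic energy above the minimum at the reactant end of the path at B3LYP-D3(BJ)/def2-SVP in the gas phase turned out 4.2 kcal/mol too high.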